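`CC(C)/[N:5]=[C:4](\C)[N-:9][N+:2]#[C:3]c1ccccc1`

A phenyl group sits on C3 and an isopropyl group on N5 in `CC(C)/[N:5]=[C:4](\C)[N-:9][N+:2]#[C:3]c1ccccc1>>CC(C)[n:5]1[c:4](C)[n:9][n:2][c:3]1-c1ccccc1`. As drawn, from left to right, this step is a ring closure of an N-imidoyl nitrile imine to a 4H-1,2,4-triazole.

The reactant is a single open chain, and both reacting atoms belong to it, one at each end. At one end stands C3, which carries the phenyl group and is drawn with a triple bond to N2. N2 bears the formal positive charge, and its other neighbour is N9, which bears the formal negative charge. N9 is attached by a single bond to C4, and C4 carries a methyl group. C4 is drawn with a double bond to N5, the imine nitrogen at the far end of the chain, whose other substituent is the isopropyl group. Read along the backbone, the atoms run C3, N2, N9, C4, N5, with a carbon at one end and a nitrogen at the other.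

C3-N5 forms and joins the two ends of the chain. In the drawing, C3-N2 drops to a double bond. C4-N5 drops to a single bond. N9-C4 rises to a double bond. The product carries no formal charges. What is new in it is a five-membered ring of three nitrogens and two carbons. N5 now bears the isopropyl group and stands between the two ring carbons, and C3 bears the phenyl group, N2 and N5.

In the steps of this class one molecule passes through the saddle point; either barrier is a height above the reactant at its lowest located minimum; energies, harmonic frequencies and geometries are from B3LYP-D3(BJ)/def2-SVP, the gas ideal, 1 atm, 298.15 K. To reach a free energy of activation the electronic barrier is corrected for zero-point energy, for thermal enthalpy and, through minus the temperature times its change, for entropy. This step has an electronic barrier of 4.3 kcal/mol; in free energy it stands at 5.1 kcal/mol: a correction of +0.8 kcal/mol. A lone molecule gives up neither its translation nor much of its rotation on the way up, so the entropy term stays small: +1.7 kcal/mol. 65 steps of the class are counted: their median correction is +0.6 kcal/mol, and four of five run from 0.0 kcal/mol to +1.2 kcal/mol; this step's correction lies inside that range. The class's lesson for a further step: electronic barrier plus 0.6 kcal/mol for the barrier in free energy; a margin of 0.6 kcal/mol covered at least four in five counted steps. Here: 4.9 kcal/mol by the sum, 5.1 kcal/mol by the calculation: 0.2 kcal/mol apart, inside the margin.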